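What the forecaster could see: the drawn structures, the bonds that change, the setting of the calculation and the question asked. What it could not see: any computed number. Here are the two sides as drawn: `CC(C)(C)O[C@@:6](Oc1ccccc1)([N@H+:3]1CC=C(c2cn(S(=O)(=O)c3ccc(Cl)s3)c3ccccc23)CC1)[O-:2].[nH:5]1[c:1](=[O:10])cccc1>>c1cc(sc1S(=O)(=O)n1cc(c2ccccc21)C1CC[N:3](CC=1)[C@@:6](Oc1ccccc1)([OH:2])OC(C)(C)C)Cl.c1c[c:1]([OH:10])[n:5]cc1`. The step is a proton relay via 2-pyridone which converts a zwitterionic tetrahedral adduct into the neutral form.

Reading the left side: C6 bears a tert-butoxy group, a phenoxy group, O2 and N3. O2 carries a formal negative charge. N3 carries a formal positive charge and H3, and it sits in a six-membered ring with one carbon-carbon double bond. That ring holds an indole group on one alkene carbon, and the indole nitrogen bears a sulfonyl group with a chlorothiophene on it. In the pyridone, H5 stands on N5, O10 is double-bonded to C1, and C1 is bonded to N5. On the right, O2 bears the former H5, O10 bears the former H3, and N3 has neither hydrogen nor charge. So two bonds form, O2-H5 and H3-O10, and two break, N3-H3 and N5-H5.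

The forecaster reasoned that the separated charges would be poorly stabilised in the gas phase. It reasoned that the alkoxide on C6 would be strongly basic and that the ammonium would be strongly acidic. Neutralising that charge pair should be strongly downhill even after paying for the hydroxy tautomer. The forecaster inferred that this drive should keep the intrinsic barrier down. It also assumed that the reactants would be tightly pre-organised and that free energy corrections would change little. The forecaster pictured a concerted but asynchronous transfer with H5 out in front. It expected H5 near the middle between N5 and O2. The forecaster judged the transition state to be early since the step should be exergonic. It expected H5 slightly closer to N5 than to O2 for that reason.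

Now the calculation. The source of both geometries and energies is the neural network potential OrbMol v2. For all the energies below, the measure is gas-phase free energy (low modes treated after Grimme, at 298 K and 1 atm), from the reactant-side minimum; at the start of the path the molecules lie together as one complex.

The climb comes out as a 4.6 kcal/mol barrier. The blind forecast of 3.0 kcal/mol for the barrier lies 1.6 kcal/mol under the calculated value. Across the whole step the calculation shows a 0.7 kcal/mol reaction energy, from start to end of the path, where the products lie together as one complex. At this level and between these complexes, the step is slightly uphill, not strongly downhill as the forecaster had guessed. Only one starting arrangement and conformer of the partners was followed.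

Next, the geometry. The two bonds that break show an N3-H3 separation of 1.04 Å at the path's reactant end and N5-H5 at 1.04 Å at the reactant end. The two bonds that form show O2-H5 measuring 0.99 Å in the path's last minimum and H3-O10 at 1.00 Å in the path's last minimum.

At the saddle point, begin with H3. Around this proton the structure has an N3-H3 length of 1.13 Å at the saddle and H3-O10 at 1.44 Å in the transition state. For the bond orders, Wiberg bond orders were taken from GFN2-xTB. H3 shows a bond order of 0.66 for N3-H3 at the saddle and a bond order of 0.23 for H3-O10. The carbon-oxygen bonds on O2 and O10 carry a bond order of 1.10 for C6-O2 and a bond order of 1.36 for O10-C1. H5 shows a bond order of 0.60 for O2-H5 and a bond order of 0.26 for N5-H5.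

Turning to the bond on O2, the structure has O2-H5 of length 1.09 Å in the transition state, and the forecast of 1.28 Å for O2-H5 is 0.19 Å longer than the calculated value. For the bond on N5, the calculation gives N5-H5 measuring 1.46 Å at the saddle. The guess of 1.22 Å for N5-H5 is 0.24 Å shorter than the calculated value. The potential approximates ωB97M-V with def2-TZVPD. To agree with DFT on similar steps, the energy of the saddle point was lowered by three tenths of a kcal/mol.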